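The forecaster could see the structures and the bonds that change. It could see no number of the calculation. I take the same view of the step as drawn: `C([CH2:5][Br:2])CC[N:9](Cc1sc(Nc2c(cc(cc2Cl)Cl)Cl)nc1C(F)(F)F)CC1CC1>>C1CC1C[N+:9]1(Cc2c(nc(s2)Nc2c(Cl)cc(cc2Cl)Cl)C(F)(F)F)CCC[CH2:5]1.[Br-:2]`

The drawing shows a displacement of bromide by an amine of the same chain, which closes a ring.

I read the drawing myself. N9 carries three carbon groups: a methylene on the thiazole ring, a cyclopropylmethyl group and a chain of four carbons. C5 is the tip of that chain, and it holds Br2. Two bonds are at stake. N9-C5 forms. C5-Br2 breaks. The ring that closes in the product has five members. The nitrogen of the product carries a formal positive charge, and bromide is a separate anion.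

Now the forecaster's reasoning, step by step. It reasoned that the lone pair on N9 would attack C5 from the back. It expected a late and strongly polar transition state in the gas phase. It reasoned that only the mutual attraction of the developing charges would stabilise them there. It thought the short tether would help, because only a few rotors would freeze. It expected the same tether to bend the angle at C5 below linear, at some cost. The forecaster thought the thiazolylmethyl group would slightly lower the nucleophilicity of N9. It concluded that the barrier should come from weighing the help of the tether against the cost of the angle. It reasoned that a late transition state would mean a well stretched C5-Br2 and a fairly short N9-C5.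

That is the whole forecast. I turn to the numbers.

Energies and structures were produced by OrbMol v2, which is a neural network potential. The scale is gas-phase free energy (Grimme's treatment of low modes, at 298 K and 1 atm), from the minimum on the reactant side.

How high is the step? The calculation finds a 32.8 kcal/mol barrier. The blind guess of 23.0 kcal/mol for the barrier turned out 9.8 kcal/mol too low. For the balance of the two sides, I note a reaction energy that comes to 11.9 kcal/mol between the two end minima, where the products lie together as an ion pair. The path was followed from a single starting conformer.

I move on to the bonds. GFN2-xTB provided the Wiberg bond orders. The saddle point has N9-C5 with a bond order of 0.35 in the transition structure and C5-Br2 with a bond order of 0.51.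

Lengths come next, and I take the bromide side on its own. The reactant has a C5-Br2 separation of 1.95 Å at the path's reactant end. The saddle point stretches this to C5-Br2 measuring 2.57 Å at the saddle. The guess of 2.50 Å for C5-Br2 lay 0.07 Å too short.

One bond remains. The product has N9-C5 at 1.52 Å in the path's last minimum. The computed saddle point has an N9-C5 distance of 2.03 Å in the transition structure. The forecast of 2.05 Å for N9-C5 was 0.02 Å too long. The potential approximates ωB97M-V with def2-TZVPD. The uphill reaction energy belongs to the gas phase. A polar solvent stabilises the ammonium and bromide ions, and there such a ring closure runs downhill.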